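`C/[CH:2]=[N:1]/O.N/[N:4]=[CH:8]/[NH2:3]`

Study note, one step, two small molecules. On one partner C2 carries a methyl group and a double bond to N1, and N1 carries a hydroxy group. On the other partner N4 carries an amino group and a double bond to C8, and C8 also holds N3, an amino nitrogen that bears H3. Drawn out, the step is `C/[CH:2]=[N:1]/O.N/[N:4]=[CH:8]/[NH2:3]>>[H]/[N:3]=[CH:8]/[N:4](N)[N:1](O)[CH2:2]C`. Reading the labels: N1-N4 forms, C2-H3 forms, N3-H3 breaks, N3-C8 rises to a double bond, C8-N4 drops to a single bond and C2-N1 drops to a single bond. The reacting atoms make a ring of six atoms at the transition state.

The forecaster reasoned that the electrophilic carbon C2 would have to take H3 in a hydride-like sense. It argued that N1 would have to act as a nucleophile toward N4 despite its hydroxy group. Lone-pair repulsion between N1 and N4 was thought to add to the cost. The forecaster expected no strong driving force to lower the transition state. It reasoned that N1-N4 would develop first and that N3-H3 would loosen before C2 captured H3. The path should then run in two stages through a single transition state, and that transition state should lie late.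

Now the path, from the reactant end. Bond orders are Wiberg bond orders in the IAO basis and charges are IAO charges. Unless something else is named, an energy here is an electronic energy at B3LYP-D3(BJ)/def2-SVP in the gas phase, and a barrier is counted from the complex of the two partners.

Where does the transition state lie? The transition state comes at 29% of the stretch of the path in which the bonds change. The blind forecast that the transition state would be late does not hold: judged by how far the bond changes have come at the transition state, 59% on average (under 40% early, over 60% late), the transition state is central; the per cent of the stretch says where it lies on the way, which is another measure.

How high is the transition state? The calculation gives a barrier in electronic energy above the complex of the two partners at ωB97M-V/def2-TZVP//B3LYP-D3(BJ)/def2-SVP in the gas phase that comes to 65.6 kcal/mol. Beside it stands a barrier in electronic energy above the complex of the two partners at B3LYP-D3(BJ)/def2-SVP in the gas phase that comes to 58.7 kcal/mol. The blind forecast of 37.0 kcal/mol for the barrier in electronic energy above the complex of the two partners at B3LYP-D3(BJ)/def2-SVP in the gas phase was 21.7 kcal/mol too low.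

Now H3 between N3 and C2, with N1 and N4 next to it: at 51% of the stretch of the path in which the bonds change the electronic energy at B3LYP-D3(BJ)/def2-SVP in the gas phase is 56.3 kcal/mol above the complex of the two partners, with C2-H3 at 1.12 Å (bond order 0.82), N1-N4 at 2.01 Å (0.52), N3-H3 at 1.86 Å (0.09).

Do the bonds change together or one after the other? Along the path N1-N4 lags behind C2-H3, and along the path N1-N4 lags behind N3-H3. The blind forecast that N1-N4 would develop first does not hold. For the two bonds to H3, C2-H3 is half changed at 21% of the stretch of the path in which the bonds change, and N3-H3 is half changed at 21% of that stretch. The blind forecast that N3-H3 would change before C2-H3 along the path stays open: the calculation does not settle it. On the number of stages, the forecast that the path would run in two stages does not hold: the path runs in one stage.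

The same three bonds once more: at 98% of the stretch of the path in which the bonds change the electronic energy at B3LYP-D3(BJ)/def2-SVP in the gas phase is 40.1 kcal/mol above the complex of the two partners, with C2-H3 at 1.10 Å (bond order 0.90), N1-N4 at 1.53 Å (0.91), N3-H3 at 2.09 Å (0.03). The point at 98% of that stretch is not the path's end: its energy stands 14.0 kcal/mol above the minimum at the product end of the path. The step has a reaction energy in electronic energy between the minima at the two ends of the path at B3LYP-D3(BJ)/def2-SVP in the gas phase that comes to 26.1 kcal/mol.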